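Begin at the reactant end of the path, with the two molecules drawn apart and every bond as it stands in them. The whole step as drawn is `C[C:8]#[N+:6][O-:5].CN(Cc1ccccc1)[C:1]#[N:4]>>CN(Cc1ccccc1)[c:1]1[o:5][n:6][c:8](C)[n:4]1`. The step drawn here, read from left to right, is a 1,3-dipolar cycloaddition of a nitrile oxide to a cyano group.

As a synthetic chemist I read the left side atom by atom. In the nitrile oxide a methyl group sits on C8, C8 is triple-bonded to N6, and N6 is bonded to O5. N6 carries the formal plus charge and O5 the formal minus charge. In the other molecule C1 and N4 make up the cyano group, and C1 hangs on a nitrogen that also carries a methyl group and a benzyl group. None of the atoms of those two groups carries a label, and the six-membered ring of the benzyl group is drawn alike on both sides.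

On the right stands one ring of five atoms: C1, O5, N6, C8 and N4, in that order, closed by the bond from N4 back to C1. The methyl group stays on C8, and the nitrogen with the methyl and benzyl groups stays on C1. Two bonds form: C8-N4 and O5-C1. So C8 sits between N6 and N4 in the ring, and C1 sits between O5 and N4. N6 and O5 remain joined, and the formal charges on those two atoms are gone in the ring as drawn. The bonds C8-N6 and N4-C1, drawn triple on the left, are both ring bonds on the right.

Three things are open: where the top of the climb stands, how high it is, and how the two new bonds share the work. The path runs in one stage. Two conventions cover the numbers ahead. The level is B3LYP-D3(BJ)/def2-SVP in the gas phase, the energies are given in electronic energy and a barrier is counted from the complex of the two partners, unless something else is named. The bond orders are of Wiberg's kind, in the IAO basis and the charges are IAO charges.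

Where does the transition state lie? The transition state lies at 24% of the stretch of the path in which the bonds change. Look at the pairs C8 with N4 and O5 with C1. 24% of the way along the stretch of the path in which the bonds change, the electronic energy at B3LYP-D3(BJ)/def2-SVP in the gas phase lies 17.4 kcal/mol above the complex of the two partners; C8-N4 measures 2.01 Å (bond order 0.31), O5-C1 measures 2.42 Å (0.16).

How high is that climb? The climb comes out as a 17.4 kcal/mol barrier in electronic energy above the complex of the two partners at B3LYP-D3(BJ)/def2-SVP in the gas phase, with a 19.1 kcal/mol barrier in electronic energy above the complex of the two partners at ωB97M-V/def2-TZVP//B3LYP-D3(BJ)/def2-SVP in the gas phase beside it.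

How far have the two forming bonds come at the transition state? The two forming bonds have made 20% of their change in bond order at the transition state, on average: by that measure (under 40% early, over 60% late) it is early; where it lies on the way, in per cent of the stretch, is another measure.

Do C8-N4 and O5-C1 change together, or one after the other? Along the path C8-N4 changes before O5-C1. C8-N4 has made half of its change by 39% of the stretch of the path in which the bonds change, and O5-C1 has made half of its change by 65% of that stretch.

Then look again at C8 with N4 and O5 with C1. 75% of the way along the stretch of the path in which the bonds change, the electronic energy at B3LYP-D3(BJ)/def2-SVP in the gas phase lies 19.4 kcal/mol below the complex of the two partners; C8-N4 measures 1.42 Å (bond order 1.09), O5-C1 measures 1.83 Å (0.68). The path goes on beyond the point at 75% of that stretch: the energy there is still 34.7 kcal/mol above the minimum at the product end of the path. The calculation gives a -54.1 kcal/mol reaction energy in electronic energy between the minima at the two ends of the path at B3LYP-D3(BJ)/def2-SVP in the gas phase.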